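What could the forecaster know before any calculation? The forecaster could see the drawn structures and the bonds that change, and it could see no number from the calculation. The step in question is `C/[C:3](=[CH:9]/[C:6](c1ccc(F)cc1)=[O:7])[O:1][SiH3:5]>>C[C:3](/[CH:9]=[C:6](/c1ccc(F)cc1)[O:7][SiH3:5])=[O:1]`. The step drawn here, read from left to right, is a 1,5-shift of a silyl group between the two oxygens of a silyl enol ether of a 1,3-dicarbonyl compound.

Reading the drawing comes next. On the left, Si5 sits on O1. O1 stands on C3, which also bears the methyl group and is double-bonded to C9. C9 is joined to C6, which carries the fluorophenyl ring and the carbonyl oxygen O7. On the right, Si5 sits on O7, so O7-Si5 forms and O1-Si5 breaks. C3-O1 and C6-C9 each rise to a double bond, while O7-C6 and C9-C3 each drop to a single bond. The drawing leaves three questions open: how high the barrier is, how long the two silicon-oxygen bonds are at the transition state, and where that state lies on the path.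

The forecaster pictured silicon passing through a five-coordinate arrangement with the two oxygens roughly apical. It reasoned that neither bond would need to stretch far before the other was substantially made. The forecaster thought that an unsubstituted silyl group should reach that arrangement with ease, and it judged the height of the barrier from that. The forecaster argued that silicon's geometry should keep the two distances close to each other. It expected the fluorophenyl ring to lend the product's enol double bond a slight advantage, and it reasoned that the breaking O1-Si5 should be marginally shorter than the forming O7-Si5. The forecaster concluded that the transition state should be central.

So what does the climb cost? The level is ωB97M-V/def2-TZVP//B3LYP-D3(BJ)/def2-SVP in the gas phase and the energies are given in electronic energy, unless something else is named; a barrier is counted from the minimum at the reactant end of the path. The calculation gives a 3.6 kcal/mol barrier in electronic energy above the minimum at the reactant end of the path at ωB97M-V/def2-TZVP//B3LYP-D3(BJ)/def2-SVP in the gas phase. The blind forecast of 14.0 kcal/mol for the barrier in electronic energy above the minimum at the reactant end of the path at ωB97M-V/def2-TZVP//B3LYP-D3(BJ)/def2-SVP in the gas phase lies 10.4 kcal/mol over the calculated value.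

How long are the bonds to silicon? The breaking bond provides the baseline, with O1-Si5 at 1.73 Å at the reactant end of the path. Next comes O1-Si5 at 1.89 Å at the transition state. The forecast of 1.90 Å for O1-Si5 is 0.01 Å longer than the calculated value and counts as a hit. The forming bond appears in the optimised structure with O7-Si5 at 1.90 Å. The forecast of 1.96 Å for O7-Si5 is 0.06 Å longer than the calculated value and counts as a hit. O7-Si5 at the transition state, 1.90 Å, and O1-Si5, 1.89 Å, are about the same. The path ends with O7-Si5 at 1.73 Å at the product end of the path.

Lengths give distances, and the position of the saddle point needs a measure of bonding as well. Charges are IAO charges and bond orders are Wiberg bond orders in the IAO basis, at B3LYP-D3(BJ)/def2-SVP. What holds silicon at the saddle point? The computed structure has an O7-Si5 bond order of 0.47 at the transition state beside an O1-Si5 bond order of 0.48. And the carbon-oxygen chain? The two bonds headed for double-bond character show a C6-C9 bond order of 1.33 and a C3-O1 bond order of 1.38. The two headed for single-bond character show an O7-C6 bond order of 1.35 and a C9-C3 bond order of 1.37.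

Does charge shift on the way up? The departing oxygen goes from O1 with a charge of -0.53 e at the reactant end of the path to O1 with a charge of -0.48 e at the transition state. The receiving oxygen goes from O7 with a charge of -0.46 e at the reactant end of the path to O7 with a charge of -0.48 e at the transition state. Silicon goes from Si5 with a charge of 0.87 e at the reactant end of the path to Si5 with a charge of 0.85 e at the transition state.

How far has each bond come? O1-Si5 has covered 41% of the way to its product bond order. O7-Si5 has covered 60% of the way to its product bond order. The two forming and breaking bonds have made 50% of their change in bond order on average. The calculation also assigns a synchronicity of 0.82 at the transition state. Concerning the place of the saddle point on the path, the blind forecast that the transition state would be central holds: the saddle point is central.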